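Two bonds have to be made in `C[C:8](C)=[N+:1]=[N-:5].CCC[C:4]#[C:7]C>>CCC[C:4]1=[C:7](C)[N:5]=[N:1][C:8]1(C)C`: C8-C4 and N5-C7. No bond is lost entirely: C8-N1 drops to a single bond, and the triple bond C4-C7 stands as a double bond in the product. As drawn, from left to right, this step is a 1,3-dipolar cycloaddition of a diazo compound to an alkyne. In the diazo compound, C8 carries two methyl groups, N1 bears the formal positive charge and the terminal nitrogen N5 the formal negative one. In the alkyne, C4 carries a propyl chain and C7 a methyl group, so the two ends of the triple bond differ. The product holds a five-membered ring of C4, C7, N5, N1 and C8, with both formal charges gone.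

The saddle point and the minima on both sides were optimised at B3LYP-D3(BJ)/def2-SVP; every other level here is a single point on those geometries. At the saddle point the reacting atoms form a ring of five atoms. How high is the barrier of this step, and how far does the number differ from one level to another? What reaction energy does each level give?

Unless something else is named, an energy here is an electronic energy at B3LYP-D3(BJ)/def2-SVP in the gas phase and a barrier is counted from the separated molecules. Two further levels stand beside the geometry's own. For the first of them, with B3LYP-D3(BJ)/def2-SVP as the reference, M06-2X/6-31G(d)//B3LYP-D3(BJ)/def2-SVP gives a barrier, counted from the separated molecules, that is 1.9 kcal/mol higher, in electronic energy in the gas phase. For the second, with B3LYP-D3(BJ)/def2-SVP as the reference, PBE0-D3(BJ)/def2-SVP//B3LYP-D3(BJ)/def2-SVP moves the barrier, counted from the separated molecules, by no more than 0.2 kcal/mol, in electronic energy in the gas phase: the two values count as about the same. The barriers themselves come next: the barrier in electronic energy above the separated molecules in the gas phase, always with the saddle point and the minima on both sides as optimised at B3LYP-D3(BJ)/def2-SVP, comes to 12.5 kcal/mol at B3LYP-D3(BJ)/def2-SVP, 14.4 kcal/mol at M06-2X/6-31G(d) and 12.3 kcal/mol at PBE0-D3(BJ)/def2-SVP.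

Now the reaction energies, level by level. The calculation arrives at a -54.6 kcal/mol reaction energy in electronic energy between the separate, relaxed molecules of the two sides at B3LYP-D3(BJ)/def2-SVP in the gas phase. The first single-point level yields a -60.4 kcal/mol reaction energy in electronic energy between the separate, relaxed molecules of the two sides at M06-2X/6-31G(d)//B3LYP-D3(BJ)/def2-SVP in the gas phase. The second yields a -62.7 kcal/mol reaction energy in electronic energy between the separate, relaxed molecules of the two sides at PBE0-D3(BJ)/def2-SVP//B3LYP-D3(BJ)/def2-SVP in the gas phase.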